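`C=[CH:4][N:3](C)C.N/[CH:1]=[CH:7]\O`

Both channels break N3-C4, the bond that holds the dimethylamino nitrogen to the vinyl carbon of `C=[CH:4][N:3](C)C`, and both add the two fragments to the carbon-carbon double bond C7-C1 of `N/[CH:1]=[CH:7]\O`. In this second reactant C1 bears the amino group and C7 bears the hydroxyl group. The fork lies in which fragment goes to which carbon. In channel 1 the bond C4-C7 forms and the bond N3-C1 forms, giving `C=[CH:4][C@@H:7](O)[C@@H:1](N)[N:3](C)C`: the vinyl group stands on the carbon with the hydroxyl group, and the dimethylamino group stands beside the amino group on C1. In channel 2 the bond C4-C1 forms and the bond N3-C7 forms, giving `C=[CH:4][CH:1](N)[CH:7](O)[N:3](C)C`, where the vinyl group stands on the amino-bearing carbon and N3 shares C7 with the hydroxyl group. In either product C7-C1 drops to a single bond. In either channel the reacting atoms N3, C4, C7 and C1 form a ring of four atoms at the transition state. Three questions are open. How far has each changing bond come at each saddle point? How evenly is the change spread over the bonds? How high does each barrier stand?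

For the first question a measure is needed: by bond order is meant the Wiberg bond order in the IAO basis, at B3LYP-D3(BJ)/def2-SVP on the data set's geometries. In channel 1, C4-C7 stands at 87% of its change in bond order at the transition state of channel 1, and N3-C1 stands at 33% of its change in bond order. The breaking bond comes next: N3-C4 stands at 36% of its change in bond order. Set against each other, at the transition state of channel 1, N3-C1 is less advanced than C4-C7, and N3-C4 and N3-C1 are about equally far along at the transition state of channel 1. In channel 2 the new carbon-carbon bond is a different one: C4-C1 stands at 58% of its change in bond order at the transition state of channel 2, and N3-C7 stands at 43% of its change in bond order. For the bond to be broken, N3-C4 stands at 24% of its change in bond order; at the transition state of channel 2, N3-C4 is less advanced than C4-C1, and at the transition state of channel 2, N3-C7 is further along than N3-C4.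

The bond N3-C4 is common to both channels and can be set side by side: the share of its change in bond order that N3-C4 has made at the transition state of channel 2, 24%, is smaller than that at the transition state of channel 1, 36%. Over all three bonds, the mean share of their change in bond order that the three forming and breaking bonds have made at the transition state of channel 2, 41%, is smaller than that at the transition state of channel 1, 52%. On the position of the saddle points, the transition state is central in both channels. On the evenness of the change, the synchronicity at the transition state of channel 1, 0.67, is smaller than that at the transition state of channel 2, 0.79.

The energies need a convention: barriers are counted from the separate reactants, each as the data set optimised it on its own; unless something else is named they are given in electronic energy, in the gas phase, at B3LYP-D3/TZVP. The energies are the RGD1 data set's own, at B3LYP-D3/TZVP; the set assigned each saddle point to its reaction with a trained classifier and reports no path followed from any of them at a DFT level; bond orders and charges are ours, at B3LYP-D3(BJ)/def2-SVP on the data set's geometries. For the two products, the reaction energy in electronic energy at B3LYP-D3/TZVP in the gas phase (between the molecules of the two sides, each as the data set optimised it on its own) on channel 1, -13.2 kcal/mol, is higher than that on channel 2, -16.2 kcal/mol. For the two saddle points, the barrier in electronic energy at B3LYP-D3/TZVP in the gas phase (above the separate reactants, each as the data set optimised it on its own) on channel 1, 50.0 kcal/mol, and that on channel 2, 49.3 kcal/mol, are about the same. As to the gap, the barrier in electronic energy at B3LYP-D3/TZVP in the gas phase (above the separate reactants, each as the data set optimised it on its own) of channel 2 and that of channel 1 lie 0.7 kcal/mol apart, which counts as about the same. The verdict of the calculation is that channel 2 and channel 1 lie too close to name a winner.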